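`C=C/[CH:6]=[N+:5](/C)[O-:2].N#C[C:8](C#N)=[CH2:7]`

Two bonds have to be made in this case, C6-C8 and O2-C7, and none is broken outright. The partners are `C=C/[CH:6]=[N+:5](/C)[O-:2]`, in which C6 is doubly bonded to a positively charged N5 that carries a methyl group and the negatively charged O2, and `N#C[C:8](C#N)=[CH2:7]`, in which the methylene carbon C7 is doubly bonded to C8, the carbon that bears two cyano groups. The vinyl group on C6 appears unchanged in the product and takes no part in the bond changes considered. As drawn, C6-N5 drops to a single bond and C8-C7 drops to a single bond, and the formal charges on N5 and O2 disappear. The product is `C=C[C@@H:6]1[N:5](C)[O:2][CH2:7][C:8]1(C#N)C#N`. Its ring holds five atoms, namely O2, N5, C6, C8 and C7, and the carbon with the two cyano groups stands next to the carbon with the vinyl group.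

The drawn structures leave several matters open. Do the carbon-carbon bond and the carbon-oxygen bond develop side by side, or does one of them run in front of the other? Where in the course of these changes does the energy maximum lie? How high is it?

Two conventions are needed for what comes next. For the description of bonding, the bond orders are of Wiberg's kind, in the IAO basis. For the energies, barriers are counted from the complex of the two partners; unless something else is named they are given in electronic energy, in the gas phase, at B3LYP-D3(BJ)/def2-SVP.

The path is taken from the reactant end toward the product end. A natural place to stop is the middle of the region of change, and what deserves attention there is the pair of contacts that close the ring, one at the oxygen end and one at the carbon end of the three-atom unit. The calculation finds that at 50% of the stretch of the path in which the bonds change the electronic energy at B3LYP-D3(BJ)/def2-SVP in the gas phase is 8.6 kcal/mol above the complex of the two partners, with C6-C8 at 2.56 Å (bond order 0.18), O2-C7 at 1.60 Å (0.72).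

On the question of sequence, along the path C6-C8 lags behind O2-C7.

The position of the maximum is the next matter, and here the transition state comes at 58% of the stretch of the path in which the bonds change. The height of that maximum comes out as an 8.8 kcal/mol barrier in electronic energy above the complex of the two partners at B3LYP-D3(BJ)/def2-SVP in the gas phase. A single-point evaluation on the same geometries returns an 8.5 kcal/mol barrier in electronic energy above the complex of the two partners at ωB97M-V/def2-TZVP//B3LYP-D3(BJ)/def2-SVP in the gas phase. What is shown by these two values is an electronic quantity for an isolated pair of molecules; nothing on rates is shown by them.

Beyond the maximum the interest shifts to the same two contacts once more, now read close to the product end of the region of change, where the ring of the product is to be recognised in the distances. In the computed path, at 99% of the stretch of the path in which the bonds change the electronic energy at B3LYP-D3(BJ)/def2-SVP in the gas phase is 0.5 kcal/mol below the complex of the two partners, with C6-C8 at 1.72 Å (bond order 0.79), O2-C7 at 1.44 Å (0.95).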